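How high is the barrier of this step, and what does that number mean?

Start with the drawing: `C[S@:8](=O)[O:2][CH2:9][C:6]#[C:5]c1ccccc1>>C[S@:8](=O)(=[O:2])[C:5](c1ccccc1)=[C:6]=[CH2:9]`. On the left, S8 carries a methyl group and a doubly bonded oxygen, and it is joined to O2. O2 links sulfur to the methylene carbon C9, which sits on the alkyne carbon C6. The other alkyne carbon, C5, bears the phenyl ring. The step drawn here, read from left to right, is a [2,3] rearrangement of a propargyl sulfinate to an allenyl sulfone. Comparing the two sides, C5-S8 forms and C9-O2 breaks. C6-C9 rises to a double bond, O2-S8 rises to a double bond, and C5-C6 goes from triple to double. At the transition state the reacting atoms form a ring of five atoms.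

The forecaster reasoned that this cyclic array should be readily reached. It reasoned that the phenyl ring on C5 should help the new sulfur-carbon bond. The forecaster concluded that the barrier should be reachable under mild heating. The forecaster argued that the sulfone should be considerably more stable than the sulfinate ester. It reasoned that phenyl conjugation should offset the slight cost of turning an alkyne into an allene. The forecaster concluded that the step should be clearly downhill.

Now we need one reference number, and then we can walk through the others. The level is ωB97M-V/def2-TZVP//B3LYP-D3(BJ)/def2-SVP in the gas phase and the energies are given in electronic energy, unless something else is named; a barrier is counted from the reactant at its lowest located minimum. The calculation gives a 28.6 kcal/mol barrier in electronic energy above the reactant at its lowest located minimum at ωB97M-V/def2-TZVP//B3LYP-D3(BJ)/def2-SVP in the gas phase. The blind forecast of 24.0 kcal/mol for the barrier in electronic energy above the reactant at its lowest located minimum at ωB97M-V/def2-TZVP//B3LYP-D3(BJ)/def2-SVP in the gas phase was 4.6 kcal/mol too low.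

Next on the ladder of energies stands a 27.8 kcal/mol barrier in electronic energy with zero-point energy above the reactant at its lowest located minimum at ωB97M-V/def2-TZVP//B3LYP-D3(BJ)/def2-SVP in the gas phase. Then comes a 27.2 kcal/mol barrier in enthalpy above the reactant at its lowest located minimum at ωB97M-V/def2-TZVP//B3LYP-D3(BJ)/def2-SVP in the gas phase. After that we reach a 30.2 kcal/mol barrier in free energy (harmonic, 1 atm) above the reactant at its lowest located minimum at ωB97M-V/def2-TZVP//B3LYP-D3(BJ)/def2-SVP in the gas phase. The other standard state gives a 30.2 kcal/mol barrier in free energy (harmonic, 1 M) above the reactant at its lowest located minimum at ωB97M-V/def2-TZVP//B3LYP-D3(BJ)/def2-SVP in the gas phase.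

The treatment of low modes after Grimme gives each vibration an entropy between that of a harmonic oscillator and that of a free rotor, closer to the rotor the softer the vibration, while zero-point energy and enthalpy stay harmonic. With it the step shows a 29.0 kcal/mol barrier in free energy (low modes after Grimme, 1 atm) above the reactant at its lowest located minimum at ωB97M-V/def2-TZVP//B3LYP-D3(BJ)/def2-SVP in the gas phase. Its counterpart at the other standard state is a 29.0 kcal/mol barrier in free energy (low modes after Grimme, 1 M) above the reactant at its lowest located minimum at ωB97M-V/def2-TZVP//B3LYP-D3(BJ)/def2-SVP in the gas phase.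

Now keep the geometries and change only the method. With the saddle point and the minima on both sides kept as optimised at B3LYP-D3(BJ)/def2-SVP, the barrier in electronic energy above the reactant at its lowest located minimum in the gas phase comes to 34.0 kcal/mol at B3LYP-D3(BJ)/def2-SVP, 28.3 kcal/mol at B3LYP-D3(BJ)/def2-TZVP, 35.1 kcal/mol at ωB97X-D/def2-SVP, 29.2 kcal/mol at ωB97X-D/def2-TZVP and 28.6 kcal/mol at ωB97M-V/def2-TZVP. Three shifts spell this out. Set against B3LYP-D3(BJ)/def2-SVP, B3LYP-D3(BJ)/def2-TZVP//B3LYP-D3(BJ)/def2-SVP lowers the barrier, counted from the reactant at its lowest located minimum, by 5.7 kcal/mol, both in electronic energy in the gas phase. Next, set against B3LYP-D3(BJ)/def2-SVP, ωB97X-D/def2-SVP//B3LYP-D3(BJ)/def2-SVP raises the barrier, counted from the reactant at its lowest located minimum, by 1.1 kcal/mol, both in electronic energy in the gas phase. Finally, set against B3LYP-D3(BJ)/def2-SVP, ωB97X-D/def2-TZVP//B3LYP-D3(BJ)/def2-SVP lowers the barrier, counted from the reactant at its lowest located minimum, by 4.8 kcal/mol, both in electronic energy in the gas phase.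

That leaves the place where the step leads. The path ends with a reaction energy of -13.0 kcal/mol in electronic energy between the minima at the two ends of the path at ωB97M-V/def2-TZVP//B3LYP-D3(BJ)/def2-SVP in the gas phase. The geometries' own level has a reaction energy of 0.2 kcal/mol in electronic energy between the minima at the two ends of the path at B3LYP-D3(BJ)/def2-SVP in the gas phase. The calculation also holds a reaction energy of -10.9 kcal/mol in electronic energy between the separate, relaxed molecules of the two sides at ωB97M-V/def2-TZVP//B3LYP-D3(BJ)/def2-SVP in the gas phase. The blind forecast of -21.0 kcal/mol for the reaction energy in electronic energy between the separate, relaxed molecules of the two sides at ωB97M-V/def2-TZVP//B3LYP-D3(BJ)/def2-SVP in the gas phase was 10.1 kcal/mol too low.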